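`COC(=O)[C:8]1=[C:3](C(F)(F)F)[N:4](C)[C:1](=[O:5])[C:2]1=O>>COC(=O)[C:8](/[C:3](C(F)(F)F)=[N:4]/C)=[C:2]=O.[C-:1]#[O+:5]`

`COC(=O)[C:8]1=[C:3](c2ccc(Br)cc2)[N:4](C)[C:1](=[O:5])[C:2]1=[O:10]>>COC(=O)[C:8](/[C:3](c1ccc(Br)cc1)=[N:4]/C)=[C:2]=[O:10].[C-:1]#[O+:5]`

As drawn, from left to right, either reaction is a loss of carbon monoxide from a pyrrole-2,3-dione to an imidoylketene.

The single change between the two structures is the group on C3: the trifluoromethyl member carries a trifluoromethyl group there, and the 4-bromophenyl member carries a 4-bromophenyl group, attached through a ring carbon. All else in the drawings is common to both members. Each reactant contains a five-membered ring of one nitrogen and four carbons. Going round this ring, N4 bears a methyl group and is bonded to C1, the carbonyl carbon that carries O5. C1 is bonded to C2, a second carbonyl carbon, and C2 to C8, which bears the methyl ester group. C8 is doubly bonded to C3, and C3 closes the ring to N4. Two bonds break, N4-C1 and C1-C2, and no bond forms. The ring therefore opens, and C1 leaves with O5 as carbon monoxide. N4-C3 rises to a double bond, C8-C3 drops to a single bond, C2-C8 rises to a double bond, and C1-O5 rises to a triple bond. The second product is an open-chain imidoylketene: C2 keeps its oxygen as the ketene end, C8 keeps the ester group, and N4 keeps its methyl group. C3 forms and breaks no bond as drawn, so the changed group sits on an atom next to N4, one bond away from the break at N4-C1, and two bonds away from C2.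

Which barrier is the lower is said only for gaps over 1.0 kcal/mol; the geometries come from B3LYP-D3(BJ)/def2-SVP for both kinds of energy, the harmonic frequencies from the same level; all barriers here come from one level, B3LYP-D3(BJ)/def2-SVP, in the gas phase; for either member a barrier is the height above the reactant at its lowest located minimum; a free energy here means 298.15 K and an ideal gas at 1 atm for every molecule.

In electronic energy the calculation gives 43.3 kcal/mol for the trifluoromethyl member and 45.7 kcal/mol for the 4-bromophenyl member; the gap is 2.4 kcal/mol, and the lower barrier is the trifluoromethyl member's.

The trifluoromethyl member comes to a barrier of 39.3 kcal/mol in free energy, the 4-bromophenyl member to one of 41.4 kcal/mol; between the two lies a gap of 2.1 kcal/mol, the trifluoromethyl member being the lower.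

The change from electronic energy to free energy moves the trifluoromethyl member's barrier by -4.0 kcal/mol and the 4-bromophenyl member's by -4.3 kcal/mol; the gap, the 4-bromophenyl member's barrier less the trifluoromethyl member's, goes from +2.4 kcal/mol to +2.1 kcal/mol: a move of 0.3 kcal/mol.

Over 218 counted pairs, made of 155 reactions of this class, 4.6 kcal/mol is the median size of a barrier's move and 0.3 kcal/mol that of a gap's; eight of ten gaps move by 0.7 kcal/mol or less; of the 152 pairs whose gap is called in electronic energy, the order in free energy is the same in 146, the reverse in none and too close to call in 6; this pair is among those counted.

For a further pair of this class, what the gap is in electronic energy serves as the estimate in free energy, and eight of ten stay within 0.7 kcal/mol of that; a single barrier is another matter: its median move, 4.6 kcal/mol, is at least twice the gap's, 0.3 kcal/mol; what is counted is what the change of the kind of energy does to a pair's gap, not the error of the harmonic treatment.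

With 0.3 kcal/mol, the move of this pair's gap lies within the allowance of 0.7 kcal/mol; the order of the two holds, with the trifluoromethyl member the lower in electronic energy as in free energy.

How often such an estimate holds was counted on some computed cases of the class; for further cases it may hold less often.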